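`O=C[C:4]([CH:5]=[CH2:8])=[CH2:3].C[C:6](c1ccccc1)=[S:2]`

A formyl group sits on C4 of the diene `O=C[C:4]([CH:5]=[CH2:8])=[CH2:3]`, beside the methylene end C3, while C5 bears one hydrogen and is joined to the other methylene end, C8. The thiocarbonyl partner `C[C:6](c1ccccc1)=[S:2]` bears a methyl group and a phenyl group on C6, and its double bond runs to the terminal sulfur atom S2. On the product side stands one molecule, `C[C@:6]1(c2ccccc2)[CH2:3][C:4](C=O)=[CH:5][CH2:8][S:2]1`. The step drawn here, read from left to right, is a hetero-Diels-Alder reaction of a diene with a thiocarbonyl compound. Two bonds form: C3-C6 joins a methylene end of the diene to the thiocarbonyl carbon, and C8-S2 joins the other methylene end to sulfur. No pair of atoms bonded on the left stands apart on the right. Among the drawn double bonds, C3-C4 drops to a single bond, C5-C8 drops to a single bond, and C6-S2 drops to a single bond, while C4-C5 rises to a double bond. The new ring has six atoms, in the sequence S2, C6, C3, C4, C5, C8. C6 carries four different substituents in the product, namely methyl, phenyl, S2 and C3, and the drawing gives one configuration at this centre. C3 and C8 are ring methylene groups, each with two hydrogens. The formyl group on C4 stands at the ring double bond, whose other carbon, C5, bears one hydrogen. By reaction energy is meant the difference between the separate, relaxed molecules of the two sides; all energies are electronic energies in the gas phase; one set of geometries, optimised at B3LYP-D3(BJ)/def2-SVP, serves both levels. This step's reaction energy reads -28.1 kcal/mol at B3LYP/def2-SVP and -39.8 kcal/mol at B3LYP-D3(BJ)/def2-SVP, a shift of -11.7 kcal/mol. Over 160 counted steps of this class, shifts run from -14.2 kcal/mol to -7.9 kcal/mol in eight cases of ten, with a median of -11.5 kcal/mol; this step, one of those counted, lies inside that span. For a further step in this class, take 11.5 kcal/mol off the value at B3LYP/def2-SVP, and the result estimates that step's reaction energy at B3LYP-D3(BJ)/def2-SVP, usually to within 3.6 kcal/mol (how far that span reaches from its median); such a margin covers the move from one level to the other and says nothing of the error left at the second. Applied to this step, the rule turns -28.1 kcal/mol into -39.6 kcal/mol (less 11.5 kcal/mol), where B3LYP-D3(BJ)/def2-SVP gives -39.8 kcal/mol, 0.2 kcal/mol away, inside the margin; without the median shift the two values lie 11.7 kcal/mol apart.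

How often such an estimate holds was counted on some computed cases of the class; for further cases it may hold less often.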